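`CC(C)(C)[C@@H:4]([CH2:9][N+](=O)[O-])[O:6][CH:5]=[O:1]>>CC(C)(C)/[CH:4]=[CH:9]\[N+](=O)[O-].[O:6]=[CH:5][OH:1]`

`O=[N+]([O-])[CH2:9][C@H:4](C(F)(F)F)[O:6][CH:5]=[O:1]>>[OH:1][CH:5]=[O:6].O=[N+]([O-])/[CH:9]=[CH:4]\C(F)(F)F`

Taken from left to right as drawn, each of the two reactions is an ester pyrolysis (syn elimination of an acid from a carboxylic or carbonic ester).

In both the tert-butyl member and the trifluoromethyl member, the left-hand side is one molecule, a formate ester: O6 joins the formyl carbon C5 to C4, C5 is double-bonded to O1, and C4 is bonded to C9, the carbon that bears the nitro group and H9. The right-hand side of each is two molecules, a nitroalkene and formic acid. The nitroalkene contains C4 and C9; formic acid contains C5, O1, O6 and H9. The bond changes are the same in both members. The new bond is H9-O1. H9-C9 breaks, and C4-O6 breaks. C4-C9 rises to a double bond, O6-C5 rises to a double bond, and C5-O1 drops to a single bond. The two members differ in one group: the tert-butyl group of the tert-butyl member is a trifluoromethyl group in the trifluoromethyl member. On the left-hand side this group sits on C4, an atom whose bonds change, next to C9 and O6. On the right-hand side it sits on C4 of the nitroalkene, at one end of the C4-C9 double bond.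

One definition serves both members: right-hand side less left-hand side, taken between the separate, relaxed molecules of the two sides; only the kind of energy changes; level and medium stay B3LYP-D3(BJ)/def2-SVP and the gas phase; the structures of reactants and products were optimised once, at B3LYP-D3(BJ)/def2-SVP, and their harmonic frequencies come from that level too; two reaction energies within 1.0 kcal/mol of each other are too close to call; otherwise the more negative one is named as the lower; free energy is meant at 298.15 K, with each molecule as an ideal gas at 1 atm; two product molecules have more free motion than the one reactant had, and only the free energy counts that gain of entropy. In electronic energy the reaction energy of the tert-butyl member is 23.6 kcal/mol and that of the trifluoromethyl member 27.2 kcal/mol, so that the tert-butyl member lies 3.6 kcal/mol lower. Taken in free energy, the reaction energy is 7.8 kcal/mol in the tert-butyl member's case and 12.3 kcal/mol in the trifluoromethyl member's; the difference comes to 4.5 kcal/mol, and the lower value belongs to the tert-butyl member. On paper, the trifluoromethyl member's reaction forwards and the tert-butyl member's backwards add up to an exchange, whose energy is the trifluoromethyl member's reaction energy less the tert-butyl member's. On going from electronic energy to free energy the reaction energy of the tert-butyl member shifts by -15.8 kcal/mol, the one of the trifluoromethyl member by -14.9 kcal/mol; that takes the difference from +3.6 kcal/mol to +4.5 kcal/mol: a change of 0.9 kcal/mol. Within the class (204 counted pairs from 220 reactions), a reaction energy shifts by 14.7 kcal/mol in the median, a difference by 0.6 kcal/mol (sizes only); eight in ten differences change by 1.1 kcal/mol at most; 128 pairs can be ranked in electronic energy, and in free energy the ranking is unchanged in 111, reversed in none and lost, as too close, in 17; the pairs counted for the class include this pair. Looking ahead to the next pair of this class, no correction is applied: the difference in electronic energy is taken over in free energy, and eight times out of ten that misses by 1.1 kcal/mol or less; the ranking is kept in 111 of 128 ranked pairs; single reaction energies are shifted at least twice as much, 14.7 kcal/mol against 0.6 kcal/mol in the median; what is measured is the change of the kind of energy, not the error of the harmonic treatment. This pair's own difference changes by 0.9 kcal/mol between the two settings, within the rule's 1.1 kcal/mol; and the tert-butyl member keeps the lower reaction energy from electronic energy to free energy.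

How often such an estimate holds was counted on some computed cases of the class; for further cases it may hold less often.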